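Two groups stand on neighbouring carbons of a benzene ring in the drawn step `CN(C)C(=O)c1cccc[c:9]1[N+:5]#[C-:2]>>CN(C)C(=O)c1cccc[c:9]1[C:2]#[N:5]`: one ring carbon, C9, carries the reacting unit of N5 and C2, and the ring carbon next to it carries a dimethylamide group, attached through its carbonyl carbon. The step drawn here, read from left to right, is a rearrangement of an isocyanide to a nitrile. The remaining four ring positions carry hydrogen. The amide nitrogen carries two methyl groups, and the carbonyl carbon carries its oxygen by a double bond. In the reactant, `CN(C)C(=O)c1cccc[c:9]1[N+:5]#[C-:2]`, the link to the ring runs through N5, which bears a formal positive charge and is triply bonded to C2, the terminal atom, which bears a formal negative charge. In the product, `CN(C)C(=O)c1cccc[c:9]1[C:2]#[N:5]`, the ring carries a cyano group: C9 is attached to C2, N5 is the terminal atom, triply bonded to C2, and neither atom bears a formal charge. The two molecules are isomers, each neutral overall. On the product side the new bond is C9-C2, which forms between the ring carbon and the carbon of the former isocyanide unit. Gone from the reactant side is C9-N5, which breaks, and N5 is then bonded to C2 alone. All energies are electronic energies in the gas phase; each reaction energy is taken between the reactant and the product, each at its lowest located minimum; both levels are run on one set of geometries, from B3LYP-D3(BJ)/def2-SVP. The reaction energy of this step is -19.1 kcal/mol at B3LYP-D3(BJ)/def2-SVP, -20.8 kcal/mol at B3LYP-D3(BJ)/def2-TZVP, a shift of -1.7 kcal/mol. In this class, with 192 steps counted, shifts run from -1.7 kcal/mol to -1.3 kcal/mol in eight cases of ten, with a median of -1.6 kcal/mol; among those counted, this step lies at the lower end of that span. Given a further step of the class, take 1.6 kcal/mol off its reaction energy at B3LYP-D3(BJ)/def2-SVP to estimate the one at B3LYP-D3(BJ)/def2-TZVP, allowing 0.3 kcal/mol, that span's farthest reach from its median; such a margin covers the move from one level to the other and says nothing of the error left at the second. For this step the rule yields -19.1 kcal/mol less 1.6 kcal/mol, that is -20.7 kcal/mol; the calculation at B3LYP-D3(BJ)/def2-TZVP has -20.8 kcal/mol, 0.1 kcal/mol away, inside the margin.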